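`C[C:7]1=[C:9](c2cccnc2)[CH2:6][C:8](=O)[O:4][CH2:5]1`

Two bonds of the ring have to be broken: C6-C8 breaks and C5-O4 breaks. In the same step C6-C9 rises to a double bond, C7-C5 rises to a double bond, O4-C8 rises to a double bond, and C9-C7 drops to a single bond.

The starting material is `CC1=C(c2cccnc2)CC(=O)OC1`, which with its atoms labelled reads `C[C:7]1=[C:9](c2cccnc2)[CH2:6][C:8](=O)[O:4][CH2:5]1`. It is a cyclic ester. Its ring has six members, five carbons and one oxygen, and holds one carbon-carbon double bond.

Walk round the ring from the oxygen. O4 is the ring oxygen, with the methylene carbon C5 on one side and the carbonyl carbon C8 on the other. C8 carries the carbonyl oxygen outside the ring, and its other neighbour is the methylene carbon C6. C6 is attached to C9, and C9 and C7 are the two carbons of the ring alkene. C7 closes the ring through C5.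

The substituents stand on those two alkene carbons. C7 carries a methyl group. C9 carries a pyridine ring, attached through a ring carbon with one further carbon between it and the nitrogen. C5 and C6 have two hydrogens each and no other group.

Two molecules come out. One is `[CH2:5]=[C:7](C)[C:9](=[CH2:6])c1cccnc1`, a four-carbon diene with the chain C5, C7, C9, C6. C5 and C6 are now its two methylene ends and keep their hydrogens. C7 and C9 are the inner carbons, with the methyl group still on C7 and the pyridine ring still on C9. The other is carbon dioxide, `O=[C:8]=[O:4]`, made up of C8, O4 and the former carbonyl oxygen.

38 reactions that we have computed ourselves make up a card of this reaction's class: each, as drawn, a retro-hetero-Diels-Alder loss of carbon dioxide from a 3,6-dihydro-2-pyranone to a diene, each with a path that joins its two ends; all of them start from a 3,6-dihydro-2-pyranone with groups at positions 4 and 5, and have an aryl or hetaryl group as their varied group. At ωB97M-V/def2-TZVP//B3LYP-D3(BJ)/def2-SVP in the gas phase, all energies are electronic; a barrier counts from the minimum at the reactant end of the path. From 43.0 kcal/mol to 48.5 kcal/mol run the middle eight tenths of the card's barriers; the median of all is 44.5 kcal/mol. The card's test on itself: each member is left out in turn and given the median of the others; the mean absolute error is 1.7 kcal/mol, and 71% of the estimates lie within two kcal/mol. Made without this reaction, the estimate is 44.6 kcal/mol. The barrier from the calculation itself is 44.2 kcal/mol. Against the card's middle eight tenths this barrier lies inside the span. The estimate missed by 0.4 kcal/mol, too high; that is smaller than the card's mean error of 1.7 kcal/mol. At the saddle point, for C6-C8 the card's middle eight tenths run from 1.70 Å to 1.78 Å, the card's estimate is 1.75 Å, the calculated length 1.72 Å; for C5-O4 the card's middle eight tenths run from 2.17 Å to 2.25 Å, the card's estimate is 2.22 Å, the calculated length 2.25 Å. As judged by how far its bonds have changed, the saddle point is central.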